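At the reactant end of the path, every bond stands as drawn on the left of the reaction `Br[C:2]#[N+:6][O-:3].C/[CH:9]=[N:1]/C>>C[C@@H:9]1[O:3][N:6]=[C:2](Br)[N:1]1C`. The step drawn here, read from left to right, is a 1,3-dipolar cycloaddition of a nitrile oxide to an imine. The nitrile oxide is a chain of three atoms, C2, N6 and O3, with a bromine atom on its carbon end. C2 is joined to N6 by a triple bond as drawn. N6 carries a formal positive charge and bears no group of its own, its only neighbours being C2 and O3. O3, bonded to N6 alone, carries a formal negative charge. The imine has a double bond between C9 and N1. C9 carries a methyl group and one hydrogen atom, and N1 carries a methyl group as its only substituent. The ends of the chain are C2 and O3; the ends of the double bond are N1 and C9. Reading across to the right side, two bonds form. C2-N1 is a new bond from the carbon that holds the bromine atom to the imine nitrogen. O3-C9 is a new bond from the oxygen to the imine carbon. N1-C9 drops to a single bond. C2-N6, a triple bond on the left, is drawn as a double bond on the right. O3 is bonded to N6 on both sides of the drawing. Every atom of the two molecules is found in the product, and the formal charges on N6 and O3 are gone from it. The product is a ring of five atoms, running C9, O3, N6, C2, N1 and back to C9. The groups at the reacting atoms stay where they were: the bromine atom on C2, now a ring carbon lying between N6 and N1; the methyl group on N1, now a ring nitrogen bonded to both C2 and C9; the methyl group and the hydrogen atom on C9, which is drawn as a stereocentre in the product, with O3 and N1 as its ring neighbours. At the saddle point the reacting atoms form a ring of five atoms. How far a bond has come means the share that it has made of its change in Wiberg bond order between the path's two ends; energies are electronic, at B3LYP-D3(BJ)/def2-SVP, in the gas phase, counted from the complex of the two partners. This step's barrier is 10.8 kcal/mol and its reaction energy -40.7 kcal/mol. At the saddle point C2-N1 measures 2.05 Å (bond order 0.31) and O3-C9 measures 2.58 Å (bond order 0.13). On the mean the two forming bonds have come 20% of their way at the saddle point; the 35 steps of its class computed alike show a median of 24%, eight of ten between 20% and 27%: this step lies at the lower edge of that span, within a point of its end. Up to a reaction energy of -33.2 kcal/mol, their median, these steps make up the more downhill half, with saddle points at a median of 23%; the other half at 25%: in this class the bonds have come less far at the saddle points of the more downhill steps; this step is of the more downhill half. Three classes computed alike, in the order of their median reaction energies, each with that median and with the median of how far the bonds have come at its saddle points: a gas-phase four-centre addition of a single alcohol molecule across the two carbons of a ketene, 30 steps: -38.7 kcal/mol, 46%; this step's class, 35 steps: -33.2 kcal/mol, 24%; a [1,5]-sigmatropic shift of a silyl group around a cyclopentadiene ring, 218 steps: +1.8 kcal/mol, 51%. In this step's class the bonds have come within 4 points of the class's median in eight of ten or more of the steps: so much to allow for on a next step of the class; less far the more downhill that next step is.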